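What does a difluoromethyl group on the alkyne do to this ring-forming reaction?

Let's begin with what stays the same. Both reactions use the ring partner `O=c1o[cH:2][cH:4][cH:5][c:6]1F`, with fluorine on C6 and with C2 bonded to the ring oxygen. Both also form the same two bonds, as the reaction of the hydrogen member shows: `O=c1o[cH:2][cH:4][cH:5][c:6]1F.[CH:3]#[CH:8]>>O=C1O[C@H:2]2[CH:4]=[CH:5][C@:6]1(F)[CH:3]=[CH:8]2`. The new bonds tie C6 to C3 and C2 to C8, and a bridged product results. Around them the drawn bonds shift as well: C5-C4 rises to a double bond, while C4-C2 and C6-C5 drop to single bonds and C3-C8 drops from a triple to a double bond.

Only the alkyne differs. The hydrogen member uses `[CH:3]#[CH:8]`, and the difluoromethyl member uses `FC(F)[C:3]#[CH:8]`. The varied group therefore sits directly on C3, an atom that gains a bond, and C8 carries a hydrogen in both reactions.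

That leaves two open questions. What happens to the barrier? And what happens to each new bond at the transition state?

We need a common footing for the energies: what follows is electronic energy at ωB97M-V/def2-TZVP on geometries from B3LYP-D3(BJ)/def2-SVP in the gas phase wherever nothing else is named, with each barrier counted from the separated molecules. On that footing, going from the hydrogen member to the difluoromethyl member lowers the barrier in electronic energy above the separated molecules at ωB97M-V/def2-TZVP//B3LYP-D3(BJ)/def2-SVP in the gas phase by 1.9 kcal/mol, from 21.3 kcal/mol to 19.4 kcal/mol.

Now take the bonds one at a time. The group stands on C3. The bond to ask about next is C6-C3, so how long is it in each transition state? Here, C6-C3 at the transition state of the hydrogen member, 2.24 Å, is shorter than that bond at the transition state of the difluoromethyl member, 2.33 Å.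

The other new bond joins C2 to C8, at the opposite end of the alkyne. For this bond, C2-C8 at the transition state of the hydrogen member, 2.19 Å, is longer than that bond at the transition state of the difluoromethyl member, 2.15 Å.

Now set the two bonds against each other inside each member. In the hydrogen member, C2-C8 at the transition state of the hydrogen member, 2.19 Å, is shorter than C6-C3, 2.24 Å. In the difluoromethyl member, C6-C3 at the transition state of the difluoromethyl member, 2.33 Å, is longer than C2-C8, 2.15 Å.

Distances are one measure of progress, and bond orders are another: the bond orders are of Wiberg's kind, in the IAO basis, at B3LYP-D3(BJ)/def2-SVP. Judged by its bond orders, at the transition state of the hydrogen member, C2-C8 and C6-C3 are about equally far along. Across the pair, the two members are about the same in the share of its change in bond order that C6-C3 has made and the share of its change in bond order that C2-C8 has made, all at the transition state. As for the position along the path, the transition state is early in both members.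

Where does each reaction end? The difluoromethyl member arrives at `O=C1O[C@@H:2]2[CH:4]=[CH:5][C@@:6]1(F)[C:3](C(F)F)=[CH:8]2`, with the group still on C3, and the hydrogen member arrives at `O=C1O[C@H]2C=C[C@]1(F)C=C2`. Between these two endpoints, the reaction energy in electronic energy between the separate, relaxed molecules of the two sides at ωB97M-V/def2-TZVP//B3LYP-D3(BJ)/def2-SVP in the gas phase for the hydrogen member, -40.9 kcal/mol, is higher than that for the difluoromethyl member, -43.9 kcal/mol.

A second pair of barriers belongs here, and you can set it beside the first pair yourself: the barrier in electronic energy above the separated molecules at B3LYP-D3(BJ)/def2-SVP in the gas phase for the hydrogen member, 17.4 kcal/mol, is higher than that for the difluoromethyl member, 14.8 kcal/mol.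

Does the C6-C3 distance at the transition state go along with the barrier here?

In this pair the lower barrier in electronic energy above the separated molecules at ωB97M-V/def2-TZVP//B3LYP-D3(BJ)/def2-SVP in the gas phase goes with the longer C6-C3 distance at the transition state.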